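`CC[CH:5]=[N+:6]=[N-:9].C[C:7](C)=[N:8]C(F)(F)F`

Let us begin with a ring of five atoms, C5, N6, N9, N8 and C7, and put the whole reaction on the board: `CC[CH:5]=[N+:6]=[N-:9].C[C:7](C)=[N:8]C(F)(F)F>>CC[C@@H:5]1[N:6]=[N:9][N:8](C(F)(F)F)[C:7]1(C)C`. One molecule, `CC[CH:5]=[N+:6]=[N-:9]`, brings the chain C5, N6, N9. The other, `C[C:7](C)=[N:8]C(F)(F)F`, brings C7 and N8, joined by a double bond. Two bonds form, C5-C7 and N9-N8, and these close the ring. C7-N8 drops to a single bond, and so does C5-N6.

Now we write the second reaction beneath the first: `CC[CH:5]=[N+:6]=[N-:9].CC[N:8]=[C:7](C)C>>CC[C@@H:5]1[N:6]=[N:9][N:8](CC)[C:7]1(C)C`. Everything on the board stays as it was except one group. The group on N8 is trifluoromethyl in one member and ethyl in the other. It sits directly on a reacting atom, one that takes up a new bond. Let us ask. How high is the barrier in each member? What happens at N8 and at the bond it forms? What happens at the other end of the ring, at C5 and C7?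

Before we read any energy, a word on terms: unless something else is named, an energy here is an electronic energy at ωB97M-V/def2-TZVP on geometries from B3LYP-D3(BJ)/def2-SVP in the gas phase and a barrier is counted from the separated molecules. In the calculation, from the trifluoromethyl member to the ethyl member the barrier in electronic energy above the separated molecules at ωB97M-V/def2-TZVP//B3LYP-D3(BJ)/def2-SVP in the gas phase goes up by 8.2 kcal/mol, from 12.0 kcal/mol to 20.2 kcal/mol.

Let us stay with the group's own atom. We begin with N9-N8 and ask how long it is at each transition state. In the optimised structures, N9-N8 at the transition state of the ethyl member, 2.18 Å, is shorter than that bond at the transition state of the trifluoromethyl member, 2.29 Å. Now we move across the ring to C5-C7, the other new bond, and ask the same. In the computed structures, C5-C7 at the transition state of the ethyl member, 2.11 Å, is longer than that bond at the transition state of the trifluoromethyl member, 2.03 Å.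

Next we want to know how far each bond has come, and we need a measure: by bond order is meant the Wiberg bond order in the IAO basis, at B3LYP-D3(BJ)/def2-SVP. The calculation finds that the mean share of their change in bond order that the two forming bonds have made at the transition state of the trifluoromethyl member, 37%, and that at the transition state of the ethyl member, 37%, are about the same. Which of the two new bonds has come further within each member? Here at the transition state of the trifluoromethyl member, C5-C7 is further along than N9-N8, and at the transition state of the ethyl member, C5-C7 is further along than N9-N8. How evenly do the two bonds change? By the calculation, the synchronicity at the transition state of the trifluoromethyl member, 0.61, is smaller than that at the transition state of the ethyl member, 0.77. As for the place on the path, the transition state is early in both members.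

Where does the step end, once the ring is closed as `CC[C@@H]1N=NN(C(F)(F)F)C1(C)C` in one member and `CC[C@@H]1N=NN(CC)C1(C)C` in the other? Over the whole step, the reaction energy in electronic energy between the separate, relaxed molecules of the two sides at ωB97M-V/def2-TZVP//B3LYP-D3(BJ)/def2-SVP in the gas phase for the ethyl member, -30.9 kcal/mol, is lower than that for the trifluoromethyl member, -26.2 kcal/mol.

Does the barrier go along with the C5-C7 distance at the transition state?

In this pair the lower barrier in electronic energy above the separated molecules at ωB97M-V/def2-TZVP//B3LYP-D3(BJ)/def2-SVP in the gas phase goes with the shorter C5-C7 distance at the transition state.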